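A forecaster working from the drawn structures could see which atoms are joined and which bonds change; it could not see a single number of the calculation. The step as drawn is `C/[CH:8]=[C:4](/C)N.O[C:2]#[N:3]>>C[C@H:8]1[N:3]=[C:2](O)[C@@:4]1(C)N`. Partner A is `C/[CH:8]=[C:4](/C)N`, which bears C4 and C8, and partner B is `[N:3]#[C:2]O`, which bears C2 and N3. C4 bears the amino group and a methyl group, and a double bond joins it to C8. C8 bears the other methyl group. C2 bears the hydroxyl group, and a triple bond joins it to N3. Two bonds form, C4-C2 and C8-N3, and the drawn product is a four-membered ring of C4, C2, N3 and C8. C4-C8 drops to a single bond, and the link between C2 and N3 is drawn as a double bond in the product.

From these structures the forecaster reasoned that C8 would be the nucleophilic carbon of partner A, since it lies remote from the amino group. It reasoned that positive charge would build up on C4 as the nitrogen lone pair delocalized. The forecaster expected C2 to be the electrophilic site of partner B and N3 to be its nucleophilic end. The forecaster judged the requested pairing to be mismatched, with the nucleophilic C8 pushed onto the nucleophilic N3 and the electron-poor C4 pushed onto the electron-poor C2. The hydroxyl group was expected to blunt the electrophilicity of C2 further. The forecaster concluded that no favorable zwitterionic character could develop along this pairing. It reasoned that the ring would have to close in a more synchronous manner, and that the barrier should exceed what a matched polar cycloaddition would need. The forecaster assumed that neither partial bond would be strongly assisted. Both forming bonds should then be moderately advanced, with the carbon-carbon contact shorter than the carbon-nitrogen contact. The forecaster pictured a central transition state, about midway between the separated partners and the product.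

The height of the climb comes next. What follows is electronic energy at ωB97M-V/def2-TZVP on geometries from B3LYP-D3(BJ)/def2-SVP in the gas phase wherever nothing else is named, with each barrier counted from the separated molecules. For the closure of this ring, the calculation arrives at a barrier in electronic energy above the separated molecules at ωB97M-V/def2-TZVP//B3LYP-D3(BJ)/def2-SVP in the gas phase that comes to 43.5 kcal/mol. The blind forecast of 40.0 kcal/mol for the barrier in electronic energy above the separated molecules at ωB97M-V/def2-TZVP//B3LYP-D3(BJ)/def2-SVP in the gas phase came out 3.5 kcal/mol too low.

The geometry follows, beginning with the carbon-carbon contact. The optimised structure has C4-C2 measuring 1.62 Å at the transition state. The forecast of 2.05 Å for C4-C2 came out 0.43 Å too long. Its partner contact in that structure is C8-N3 measuring 2.23 Å. The forecast of 2.15 Å for C8-N3 came out 0.08 Å too short, which counts as a hit. The finished ring has C4-C2 measuring 1.52 Å at the product end of the path, along with C8-N3 measuring 1.50 Å.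

The frontier orbitals of the two partners are the next thing to look at. The calculation places the HOMO of partner A at -5.2 eV at B3LYP-D3(BJ)/def2-SVP, facing the LUMO of partner B at -0.2 eV at B3LYP-D3(BJ)/def2-SVP. The gap from the HOMO of partner A to the LUMO of partner B at B3LYP-D3(BJ)/def2-SVP, 5.0 eV, is smaller than the gap from the HOMO of partner B to the LUMO of partner A at B3LYP-D3(BJ)/def2-SVP, 9.7 eV.

Charge is the next question. Charges are IAO charges and bond orders are Wiberg bond orders in the IAO basis, at B3LYP-D3(BJ)/def2-SVP. Between the two molecules, partner A has given up 0.39 e of charge at the transition state, and partner B has taken up 0.39 e of charge at the transition state. Atom by atom, the calculation has -0.24 e on C8 at the reactant end of the path, and then 0.04 e on C8 at the transition state. The nitrogen end of the new ring has -0.32 e on N3 at the reactant end of the path, and then -0.49 e on N3 at the transition state.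

How far have the bonds come? The new links stand with C4-C2 with a bond order of 0.68 and C8-N3 with a bond order of 0.26. The links present in the partners stand with C4-C8 with a bond order of 1.05 and C2-N3 with a bond order of 1.76. C4-C2 stands at 73% of its change in bond order, and C8-N3 stands at 26% of its change in bond order. The path has a single stage, and along the path C4-C2 changes before C8-N3. The two forming bonds have made 50% of their change in bond order on average at the transition state, and the structure has a synchronicity of 0.53 at the transition state. The ring closure is less synchronous than the forecaster expected. The blind forecast that the transition state would be central holds: this is a central transition state.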